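`C[Se@@:2]([CH2:9][C:7](c1ccccc1)=[CH2:3])=[O:4]>>C[Se:2][O:4][CH2:3][C:7](c1ccccc1)=[CH2:9]`

`C[Se@@:2]([CH2:9][C:7](c1ncco1)=[CH2:3])=[O:4]>>C[Se:2][O:4][CH2:3][C:7](c1ncco1)=[CH2:9]`

The two reactions shown share their class: either one, taken from left to right as drawn, is a [2,3]-sigmatropic rearrangement of an allylic sulfoxide or selenoxide (the Mislow-Evans type).

Shared by the phenyl member and the oxazol-2-yl member: a methyl group on Se2 and a carbon chain running C9, C7, C3. Left-hand side of each: Se2 is double-bonded to O4 and single-bonded to C9, C9 is a methylene single-bonded to C7, and C7 is double-bonded to the terminal methylene C3. Right-hand side of each: O4 links Se2 to C3, C3 is single-bonded to C7, and C7 is double-bonded to the terminal methylene C9. New on the right: C3-O4 forms. Gone from the left: C9-Se2 breaks. Drawn bond orders change as well: C3-C7 drops to a single bond, C7-C9 rises to a double bond, and Se2-O4 drops to a single bond. The one group that changes is the one on C7: a phenyl ring in the phenyl member; in the oxazol-2-yl member, an oxazole ring bonded through its carbon between nitrogen and oxygen. On both sides of both reactions, this group sits directly on C7, the middle carbon of the chain, which is next to C3 and C9.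

The four numbers rest on the structures optimised in the gas phase; only the medium changes; the reaction energies stay electronic and at B3LYP-D3(BJ)/def2-SVP; for both members the reaction energy is taken between the reactant and the product, each at its lowest located minimum, right-hand side less left-hand side; lower means further towards the negative; at 1.0 kcal/mol or less apart, two reaction energies are too close to call.

The reaction energies in the gas phase are -18.8 kcal/mol (the phenyl member) and -16.6 kcal/mol (the oxazol-2-yl member): a difference of 2.2 kcal/mol, and the phenyl member lies lower.

In a conductor-like polarizable continuum model of acetonitrile the reaction energy of the phenyl member is -14.2 kcal/mol and that of the oxazol-2-yl member -12.5 kcal/mol: a difference of 1.7 kcal/mol, and the phenyl member lies lower.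

The difference, the oxazol-2-yl member's reaction energy less the phenyl member's, is what a formal exchange would cost or give: the oxazol-2-yl member's reaction forwards together with the phenyl member's backwards.

From the gas phase to the conductor-like model of acetonitrile, +4.6 kcal/mol is the shift of the phenyl member's reaction energy and +4.1 kcal/mol that of the oxazol-2-yl member's; with its sign, the difference is +2.2 kcal/mol before and +1.7 kcal/mol after the change, 0.5 kcal/mol apart.

In this class, where 66 pairs of 59 reactions are counted, signs aside, the median is 4.7 kcal/mol for a reaction energy's shift and 0.5 kcal/mol for a difference's change, and 1.0 kcal/mol bounds the change in eight pairs out of ten; a lower member is named in the gas phase in 39 pairs; in the conductor-like model of acetonitrile that member stays lower in 26, gives way in none, and the call is too close in 13; the pairs counted for the class include this pair.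

In the case of one more pair from this class, the difference in the conductor-like model of acetonitrile can be put equal to the one in the gas phase, a rule that is off by 1.0 kcal/mol or less eight times out of ten; in 26 of the 39 ranked pairs the lower member stays the same; a difference changes by 0.5 kcal/mol in the median, a reaction energy on its own shifts by 4.7 kcal/mol: at least twice as much; agreement between the two settings is counted; the accuracy of the continuum model is a separate matter.

This pair: a change of 0.5 kcal/mol in the difference, within the 1.0 kcal/mol that covers eight pairs in ten; and the phenyl member keeps the lower reaction energy from the gas phase to the conductor-like model of acetonitrile.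

How often such an estimate holds was counted on some computed cases of the class; for further cases it may hold less often.

With the geometries unchanged, a better level, ωB97M-V/def2-TZVP, gives gas-phase reaction energies of -13.9 kcal/mol for the phenyl member and -12.0 kcal/mol for the oxazol-2-yl member.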